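The question is how far and which way the barrier of the step `O=[C:4](O[CH2:9][CH:3]=O)[OH:5]>>O=[C:4]1O[CH2:9]1.O=[CH:3][OH:5]` moves between two kinds of calculation on one set of geometries, whether this step goes with its class, and what to allow for on a next step of the class. The groups at the reacting atoms can be read off the reactant `O=[CH:3][CH2:9]O[C:4](=O)[OH:5]`: C4 is a carbonyl carbon bearing the hydroxyl oxygen O5 and an ester oxygen, C9 is a methylene between that ester oxygen and C3, and C3 is an aldehyde carbon. The bonds that change in this step: a carbon-carbon bond forms, a carbon-oxygen bond forms, a carbon-carbon bond breaks and a carbon-oxygen bond breaks; the members of its class, steps that start from one molecule, drawn from two public data sets and recomputed here, share this pattern. The sorting looks at the changing bonds and at which of them share an atom, at nothing beyond in the molecule; the members hold up to 10 non-hydrogen atoms. In the reactant, C9 and C4 are linked only through the ester oxygen, and C3 reaches O5 only through C9, the ester oxygen and C4. C9-C3 breaks, and C4-O5 breaks. At the saddle point the reacting atoms C3, O5, C4 and C9 form a ring of four atoms, in which the two bonds that form alternate with the two that break. The new C9-C4 bond closes a three-membered ring of C4, C9 and the ester oxygen, the lactone `O=C1CO1`. The new C3-O5 bond makes C3 the carbon of formic acid, `O=[CH:3][OH:5]`, bearing its hydrogen, its doubly bonded oxygen and the hydroxyl O5. No atom carries a formal charge in any of the three structures. Both barriers are electronic energies in the gas phase, counted from the minimum at the reactant end of the path, on geometries from B3LYP-D3(BJ)/def2-SVP. At M06-2X/def2-TZVP this step's barrier is 96.1 kcal/mol, at ωB97M-V/def2-TZVP 95.4 kcal/mol: a move by -0.7 kcal/mol. In its class, 95 steps computed alike, the same change comes to -1.0 kcal/mol in the median and to between -2.8 kcal/mol and -0.1 kcal/mol in eight of ten: this step lies inside that span. Here the allowance outweighs the class's median move, -1.0 kcal/mol; the barrier at ωB97M-V/def2-TZVP of a next step computed alike is estimated by its barrier at M06-2X/def2-TZVP with the class's median added, give or take 1.8 kcal/mol: in the class itself that held for eight of ten or more of the steps. With nothing added this step's barriers at M06-2X/def2-TZVP and at ωB97M-V/def2-TZVP lie 0.7 kcal/mol apart; the sum with the median, 95.1 kcal/mol, is 0.3 kcal/mol off, within the allowance. The 95 steps counted include this step.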